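To get from left to right in `C/[N:9]=[N+:6](\C)[N-:7]C(=O)C(F)(F)F.c1cncc([C:8]#[CH:4])c1>>C[N:9]1[N:6](C)[N:7](C(=O)C(F)(F)F)[CH:4]=[C:8]1c1cccnc1`, two new bonds have to be made, N9-C8 and N7-C4. Nothing breaks outright: N9-N6 drops to a single bond, and C8-C4 goes from a triple bond to a double bond. N6-N7 is drawn as a single bond on both sides.

Take the left-hand molecule. It is a chain of three nitrogens, N9, N6 and N7. N9 carries a methyl group and is double-bonded to N6. N6 carries a second methyl group and the formal plus charge. N7 carries the formal minus charge and the trifluoroacetyl group, bonded through its carbonyl carbon. The two ends of the chain are N9 and N7, and those are the atoms that take the new bonds.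

The other molecule is a pyridine with an alkyne on a ring carbon that is not next to the ring nitrogen. C8 is the alkyne carbon bonded to the pyridine ring, and C4 is the terminal carbon with its hydrogen.

The product tells you how the two ends pair up. N9, the end with the methyl group, is joined to C8, the carbon with the pyridine ring. N7, the end with the trifluoroacetyl group, is joined to the terminal C4. The ring in the product runs through N9, N6, N7, C4 and C8. The hydrogen stays on C4, both methyl groups stay where they were, and the formal charges are gone from the drawing. All of this happens in the same step, and at its transition state the reacting atoms form a ring of five atoms.

How high is that pass?

Energies are electronic, at B3LYP-D3(BJ)/def2-SVP; the barrier is counted from the complex of the two partners; each number in a solvent rests on single points at the gas-phase geometries and is set against the gas phase; 0.5 kcal/mol or less counts as about the same. The calculation gives a barrier of 14.3 kcal/mol in the gas phase. For acetonitrile, the conductor-like model raises the barrier by 1.5 kcal/mol; SMD raises it by 1.5 kcal/mol. For toluene, the conductor-like model raises the barrier by 0.8 kcal/mol; SMD leaves it unchanged to the tenth of a kcal/mol: the second counts as about the same as in the gas phase. Acetonitrile leaves the barrier 0.7 kcal/mol above where toluene leaves it, both in the conductor-like model. Charges are IAO charges. The labelled atoms are N9, N6 and N7 of the nitrogen chain and C8 and C4 of the alkyne; at them N9-C8 and N7-C4 form, N9-N6 drops to a single bond, and C8-C4 goes from a triple bond to a double bond. Signs aside, the labelled atoms bear 0.28 e less charge at the transition state than at the reactant end of the path. Take 100 steps computed alike whose labelled atoms bear over 0.10 e less charge, signs aside, at the transition state: acetonitrile in the conductor-like model lowers the barrier in 31 of them, leaves it about the same in 35 and raises it in 34; this step is among the 34 with the higher barrier; in SMD acetonitrile raises this step's barrier.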